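I make compounds like this one, so I start with what stands around the atoms that react. The pyridine here is `Cc1c[n:9]cc(-c2ccco2)c1`. Its nitrogen, N9, has a ring carbon on each side, and both of those carbons carry a plain hydrogen. The methyl group and the furan ring stand on the next ring carbons around, one on each side of N9. The partner is `C[C:2](=[O:7])[O:8][OH:3]`. Its outer oxygen, O3, carries H3 and is bonded to O8. O8 sits on the carbonyl carbon C2, which also holds the carbonyl oxygen O7 and a methyl group.

Here is the whole step as drawn: `Cc1cc(-c2ccco2)c[n:9]c1.C[C:2](=[O:7])[O:8][OH:3]>>Cc1cc(-c2ccco2)c[n+:9]([O-:3])c1.C[C:2]([OH:7])=[O:8]`.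

As drawn, from left to right, this step is an oxidation of a pyridine at nitrogen to its N-oxide by a peracid.

Reading the two sides, I count two bonds that form and two that break. N9-O3 forms and O3-O8 breaks, so O3 ends up on the ring nitrogen. O3-H3 breaks and H3-O7 forms, so the hydrogen ends up on the old carbonyl oxygen. On the acid side, C2-O7 drops to a single bond and O8-C2 rises to a double bond.

I ask two things of a calculation on this step. How high is the barrier, and how far does that number differ from one level to the next? The saddle point and the minima on both sides were optimised at B3LYP-D3(BJ)/def2-SVP, and every other level here is a single point on those geometries.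

For the energies, unless the sentence names something else, read every energy as electronic energy at B3LYP-D3(BJ)/def2-SVP in the gas phase and every barrier as measured from the separated molecules. The geometry's own level gives an 11.4 kcal/mol barrier at B3LYP-D3(BJ)/def2-SVP in the gas phase, in electronic energy, above the separated molecules. For the step as a whole, the same level gives a -25.5 kcal/mol reaction energy at B3LYP-D3(BJ)/def2-SVP in the gas phase, in electronic energy, between the separate, relaxed molecules of the two sides.

What happens at B3LYP/def2-SVP, on the same basis set? The step there has a 14.3 kcal/mol barrier at B3LYP/def2-SVP//B3LYP-D3(BJ)/def2-SVP in the gas phase, in electronic energy, above the separated molecules. Its overall energy change is a -25.1 kcal/mol reaction energy at B3LYP/def2-SVP//B3LYP-D3(BJ)/def2-SVP in the gas phase, in electronic energy, between the separate, relaxed molecules of the two sides. At B3LYP-D3(BJ)/def2-SVP, in electronic energy, the D3(BJ) dispersion term lowers the barrier, counted from the separated molecules, by 2.9 kcal/mol.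

The last two single points change functional and basis set at once. How high is the barrier then? The first of them yields a 16.8 kcal/mol barrier at PBE0-D3(BJ)/def2-TZVP//B3LYP-D3(BJ)/def2-SVP in the gas phase, in electronic energy, above the separated molecules, and the step overall comes to a -26.1 kcal/mol reaction energy at PBE0-D3(BJ)/def2-TZVP//B3LYP-D3(BJ)/def2-SVP in the gas phase, in electronic energy, between the separate, relaxed molecules of the two sides. Going from B3LYP-D3(BJ)/def2-SVP to PBE0-D3(BJ)/def2-TZVP//B3LYP-D3(BJ)/def2-SVP, in electronic energy in the gas phase, raises the barrier, counted from the separated molecules, by 5.4 kcal/mol.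

The other one yields a 25.9 kcal/mol barrier at M06-2X/def2-TZVP//B3LYP-D3(BJ)/def2-SVP in the gas phase, in electronic energy, above the separated molecules. For the step overall it has a -23.6 kcal/mol reaction energy at M06-2X/def2-TZVP//B3LYP-D3(BJ)/def2-SVP in the gas phase, in electronic energy, between the separate, relaxed molecules of the two sides. Going from B3LYP-D3(BJ)/def2-SVP to M06-2X/def2-TZVP//B3LYP-D3(BJ)/def2-SVP, in electronic energy in the gas phase, raises the barrier, counted from the separated molecules, by 14.5 kcal/mol.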